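`C[C:9]#[N+:6][C-:5](c1ccccc1)[CH:2]=[CH2:7]`

You have a methyl group on C9, and a phenyl group and a vinyl group on C5, in this step: `C[C:9]#[N+:6][C-:5](c1ccccc1)[CH:2]=[CH2:7]>>C[C:9]1=[N:6][C:5](c2ccccc2)=[CH:2][CH2:7]1`. The step drawn here, read from left to right, is a 1,5-electrocyclisation of a C-vinyl nitrile ylide.

What is the molecule on the left? It is an open chain with two formal charges, plus on N6 and minus on C5. C9 is triply bonded to N6, and N6 is singly bonded to C5. The vinyl group joins C5 through C2, which bears one hydrogen and is double bonded to C7, and C7 carries two hydrogens at the free end of the chain. And what is on the right? You now have a ring of five atoms, one nitrogen and four carbons, with no formal charge. Which bond is new? C9-C7 forms, and it closes that ring by joining the two ends of the chain. Which bond is gone? The drawing breaks none. Instead, C9-N6 drops to a double bond, C5-C2 rises to a double bond, and C2-C7 drops to a single bond. On the right, C7 is the ring's methylene group, bonded to C2 and C9. C9 has three neighbours there: the methyl carbon, N6 and C7.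

A reaction energy is the difference between the reactant and the product, each at its lowest located minimum; one set of geometries, optimised at B3LYP-D3(BJ)/def2-SVP, serves both levels; the energies are electronic, in the gas phase. This step's reaction energy is -48.2 kcal/mol at M06-2X/def2-TZVP and -52.1 kcal/mol at ωB97M-V/def2-TZVP, a shift of -3.9 kcal/mol. Over 99 counted steps of this class, the median shift is -3.9 kcal/mol, with eight of ten between -4.2 kcal/mol and -3.2 kcal/mol; this step is among those counted and lies inside that span. On a further step of the class, its reaction energy at M06-2X/def2-TZVP less 3.9 kcal/mol stands for the one at ωB97M-V/def2-TZVP, usually to within 0.7 kcal/mol, as far as that span reaches from the median; it is the shift's spread that the margin measures: how near either level comes to the true value is another matter. Worked on this step, -48.2 kcal/mol less 3.9 kcal/mol makes -52.1 kcal/mol: the value at ωB97M-V/def2-TZVP, to the tenth.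

How often such an estimate holds was counted on some computed cases of the class; for further cases it may hold less often.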